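`N[C:7](C[O:9][CH2:5]O)=[O:1]`

The bonds to make and break all run between C5, C7, O1 and O9: `N[C:7](C[O:9][CH2:5]O)=[O:1]>>N[C@@:7]1([O:1][CH2:5]O)C[O:9]1`. Sorted by what happens to the bonds, this step stands with steps that start from one molecule, from two public data sets, recomputed at one level, in which likewise two carbon-oxygen bonds form, a carbon-oxygen bond breaks and a carbon-oxygen double bond becomes a single bond. The sorting looks at the changing bonds and at which of them share an atom, at nothing beyond in the molecule; the members hold up to 10 non-hydrogen atoms.

The reactant is one open chain. At one end stands a primary amide: C7 carries the amino group, the double bond to O1 and an unlabelled methylene carbon. That methylene carbon is bonded to O9, an ether oxygen, and O9 is bonded to C5. C5 is a methylene carbon as well and carries a hydroxyl group. O9 and the hydroxyl oxygen share C5, a hemiacetal carbon. Now the changes. C5-O9 breaks. C5-O1 forms, which puts C5 on the carbonyl oxygen of the amide. C7-O9 forms as well, and C7-O1 drops to a single bond. At the saddle point C7, O1, C5 and O9 make up a ring of four atoms. New in the product is a three-membered ring of C7, O9 and the methylene carbon, an epoxide. Besides its two ring bonds, C7 now bears the amino group and O1, and it is drawn as a stereocentre.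

The two barriers are taken from the minimum at the reactant end of the path; one level serves throughout, B3LYP-D3(BJ)/def2-SVP in the gas phase, for geometries and harmonic frequencies too; in this class one molecule passes through the saddle point. The zero-point energy is the vibrational energy left at absolute zero; the saddle point's share less the starting point's is added to the electronic barrier. This step has an electronic barrier of 69.3 kcal/mol; with zero-point energy it stands at 65.8 kcal/mol: a correction of -3.5 kcal/mol. 65 steps of the class are counted: their median correction is -1.8 kcal/mol, and four of five run from -3.2 kcal/mol to -1.1 kcal/mol; this step's correction lies under that range. On a further step of the class take 1.8 kcal/mol off the electronic barrier and keep a margin of 1.4 kcal/mol: that held in at least four of five counted steps. Checked on this step itself: 67.5 kcal/mol from the rule, 65.8 kcal/mol from the calculation, a distance of 1.7 kcal/mol, outside the margin.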